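Which bonds change in this step? `[Rh+2:4]<-1<-2<-3<-4([O:2]C(C(C)(C)C)=[O:6])(<-[n:3]5[nH]c6c(-c7ccc(cc7)F)cnn6c(c5-c5[cH:1]c[nH]n5)=O)<-[cH]5[cH]1[cH]4[cH]2[cH-]35>>[Rh+2:4]<-1<-2<-3<-4<-5([c:1]6c[nH]nc6-c6[n:3]5[nH]c5n(ncc5-c5ccc(cc5)F)c6=O)(<-[O:2]=C([OH:6])C(C)(C)C)<-[cH]5[cH]1[cH-]2[cH]4[cH]35` As drawn, Rh4-C1 and H1-O6 form, and C1-H1 breaks. The step is a metalation of an aromatic carbon by rhodium, with the proton passed to a bound carboxylate. Arrows mark atoms through which ligands lend electrons to the metal, and neighbouring carbons with arrows are held side-on as one unit. The neural network potential OrbMol v2 yielded both geometries and energies. At the start Rh4 holds cyclopentadienyl and pivalate. The ring lies side-on over the metal, the pivalate sits on it through O2 with O6 free, and the substrate holds on through its ring nitrogen N3. At the start C1 touches Rh4, although the drawing gives no bond. C1 belongs to a pyrazole ring attached to the carbon next to N3, and H1 still sits on C1. The whole is a cation with one charge, computed without a counterion. Opening the carboxylate chelate comes before this step and is not in the barrier.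

A forecaster was given a note on the starting form, the drawing and the kind of step, and no number. It read the metal as a cationic half-sandwich centre whose small, less electron-releasing cyclopentadienyl ring left rhodium electrophilic and open to attack by C1, and it reasoned that, with N3 anchoring the substrate and C1 already touching Rh4, much of the cost of bringing the carbon-hydrogen bond to the metal had been paid at the start. It saw O6 as free and fairly basic thanks to the electron-releasing tert-butyl group, ready to swing over and collect H1, while C1, the electron-rich carbon of a pyrazole, shared density readily with the cationic metal. From that it judged the barrier modest and the strain of closing the metallacycle through N3 and C1 small. It pictured the usual concerted, fairly central saddle point, with the metal-carbon bond almost formed, a little longer than a finished one, and C1-H1 clearly stretched, H1 being shared with O6. For the product it counted a strong metal-aryl bond, a chelate and an acid still held through its carbonyl oxygen O2, a neutral donor that suited the cation, and it settled on a moderately downhill step.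

Now turn to the calculation. OrbMol v2 was fitted to ωB97M-V/def2-TZVPD, and a small network trained at this level on similar steps corrected its electronic energies. Electronic energies hold no zero-point energy, while a hydrogen moves in this step. The measure is gas-phase electronic energy, from the first minimum. The path crosses a saddle point 6.8 kcal/mol above the start. One starting conformer lies behind the barrier. The guess for the barrier, 10.0 kcal/mol, turned out 3.2 kcal/mol too high. Counted from the start, the final form is 9.8 kcal/mol lower. On end minus start the forecaster said -6.0 kcal/mol, which is 3.8 kcal/mol too high.

Next, follow the atoms, starting with the metal and its carbon. Rh4-C1 is 2.16 Å at the top, against 2.44 Å at the outset and 2.02 Å at the finish. On Rh4-C1 in the transition state the forecaster offered 2.20 Å, which is 0.04 Å too long. Then watch the hydrogen leave. At the outset C1-H1 is 1.08 Å, at the top 1.28 Å. The forecast of 1.35 Å for C1-H1 at the transition state came out 0.07 Å too long. H1-O6 is 1.35 Å at the top and 0.98 Å at the finish. The angle C1-H1-O6 measures 170° at the top. At the finish, the acid stays on Rh4 through O2, with the former H1 on O6. At the outset Rh4-O2 is 2.02 Å, at the top 2.06 Å, at the finish 2.14 Å. At the top the angle O2-Rh4-C1 comes to 98°. The ring that closes here holds Rh4, N3 and C1, along with the carbons that link N3 to C1. Rh4-N3 keeps the value 2.13 Å from start to end. The angle N3-Rh4-C1 moves from 76° at the top to 77° at the finish.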